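In `FC(F)[CH2:8][OH:6].C[CH:4]=[O:1]>>FC(F)[CH:8]=[O:6].C[CH2:4][OH:1]` two bonds have to be made, H8-C4 and H6-O1, and two have to be broken, H8-C8 and O6-H6. The step drawn here, read from left to right, is an uncatalysed transfer of two hydrogens from an alcohol to a carbonyl group. The alcohol, `[OH:6][CH2:8]C(F)F`, is a chain of two carbons. Its reacting carbon, C8, bears the hydroxyl oxygen O6, the hydrogen H8, a second hydrogen that carries no label, and the carbon of the difluoromethyl group. O6 is singly bonded to C8 and bears H6. The carbonyl partner, `C[CH:4]=[O:1]`, is acetaldehyde. Its reacting carbon, C4, bears a methyl group and one hydrogen and is doubly bonded to O1, which bears no hydrogen. The two fluorine atoms stand on the carbon next to C8, and a methyl group stands next to C4. No bond within either of these groups is among those that change, and the bond joining each group to its reacting carbon stays as drawn. H8 passes from C8 to C4, so one hydrogen leaves a carbon and ends on a carbon. H6 passes from O6 to O1, so the other leaves an oxygen and ends on an oxygen. C8-O6 rises to a double bond, and C4-O1 drops to a single bond. Each side of the reaction therefore holds one alcohol and one carbonyl compound. New on the right are difluoroacetaldehyde, `[O:6]=[CH:8]C(F)F`, in which C8 now bears one hydrogen and a double bond to O6, and ethanol, `C[CH2:4][OH:1]`, in which C4 now bears two hydrogens, the former H8 among them, and O1 bears the former H6. On geometries from B3LYP-D3(BJ)/def2-SVP throughout: electronic energies in the gas phase, with barriers from the separated molecules. The barrier of this step: 31.5 kcal/mol at M06-2X/def2-TZVP; 32.9 kcal/mol at ωB97M-V/def2-TZVP; the move, +1.4 kcal/mol. That move has a median of +1.3 kcal/mol in its class (92 steps computed alike) and runs from +0.9 kcal/mol to +1.6 kcal/mol in eight of ten: this step lies inside that span. Add the class's median to a barrier at M06-2X/def2-TZVP: in eight of ten or more of these steps the sum lay within 0.4 kcal/mol of the barrier at ωB97M-V/def2-TZVP; on a next step of the class allow for as much. For this step the sum is 32.8 kcal/mol and the barrier at ωB97M-V/def2-TZVP 32.9 kcal/mol: 0.1 kcal/mol apart, within the allowance; with nothing added the two barriers lie 1.4 kcal/mol apart; this step is one of the 92 steps counted.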